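`CC/[CH:2]=[CH:8]/[CH:5]=[CH2:7].N#C[C:3]#[CH:4]>>CC[C@H:2]1[CH:8]=[CH:5][CH2:7][C:3](C#N)=[CH:4]1`

`FC(F)(F)/[CH:2]=[CH:8]/[CH:5]=[CH2:7].N#C[C:3]#[CH:4]>>N#C[C:3]1=[CH:4][C@@H:2](C(F)(F)F)[CH:8]=[CH:5][CH2:7]1`

Each of the two reactions drawn here, read from left to right, is a Diels-Alder reaction with an alkyne as the dienophile.

Notes to self on this pair. The ethyl member and the trifluoromethyl member use the same alkyne and the same four-carbon diene chain. In the alkyne, C3 carries a cyano group, C4 carries a hydrogen, and C3-C4 is the triple bond. The diene chain runs C7, C5, C8, C2, with double bonds C7-C5 and C8-C2, and C7 is an unsubstituted methylene end. Two new carbon-carbon bonds form: C7-C3 and C2-C4. No bond breaks. In the same step, C5-C8 rises to a double bond, C7-C5 drops to a single bond, C8-C2 drops to a single bond, and C3-C4 drops to a double bond. The one group that differs sits on C2: an ethyl group in the ethyl member, a trifluoromethyl group in the trifluoromethyl member. C2 is a reacting atom at the end of the diene chain, so the group stands directly on an atom that gains a bond. Each product is a six-membered ring running C2, C8, C5, C7, C3, C4, with ring double bonds C5-C8 and C3-C4. C7 is now a ring methylene, C3 bears the cyano group, and C2 is a stereocentre bearing the varied group and a hydrogen.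

Gaps of 1.0 kcal/mol or less are left uncalled; either member's barrier starts from the separated molecules; each structure is the one optimised in the gas phase, with the solvent model added by a single-point calculation; all barriers here are electronic energies from one level, B3LYP-D3(BJ)/def2-SVP.

The ethyl member's barrier stands at 13.4 kcal/mol and the trifluoromethyl member's at 13.9 kcal/mol in the gas phase; the gap, 0.5 kcal/mol, is too close to call.

The barriers in a conductor-like polarizable continuum model of acetonitrile are 12.7 kcal/mol for the ethyl member and 14.1 kcal/mol for the trifluoromethyl member: the two lie 1.4 kcal/mol apart, and the ethyl member has the lower barrier.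

Going from the gas phase to the conductor-like model of acetonitrile, the barrier of the ethyl member moves by -0.7 kcal/mol, that of the trifluoromethyl member by +0.2 kcal/mol; the trifluoromethyl member's barrier less the ethyl member's makes a gap of +0.5 kcal/mol before the change and of +1.4 kcal/mol after, a move of 0.9 kcal/mol.

Across 195 counted pairs of 214 reactions in this class, by size, the median move is 0.7 kcal/mol for a barrier and 0.5 kcal/mol for a gap, and eight gaps of ten move by 0.9 kcal/mol or less; taken over the 122 pairs whose gap is called in the gas phase: the same order in the conductor-like model of acetonitrile in 108, the other order in none, too close to call in 14; the class's count takes in this pair too.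

When a further pair of the class is taken up, the gap in the gas phase carries over to the conductor-like model of acetonitrile as it is, within 0.9 kcal/mol in eight cases of ten; a single barrier moves further, though by less than twice as much: 0.7 kcal/mol in the median against 0.5 kcal/mol; the 0.9 kcal/mol comes from the spread of the gaps' moves and says nothing of the error of the continuum model.

With 0.9 kcal/mol, the move of this pair's gap lies within the allowance of 0.9 kcal/mol; too close to call in the gas phase, the pair's order is called in the conductor-like model of acetonitrile: the ethyl member has the lower barrier.

How often such an estimate holds was counted on some computed cases of the class; for further cases it may hold less often.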